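Which bonds have to be made and broken in `C[Si](C)(C)C[C:1]#[N+:3][N-:6]/[CH:7]=[N:9]/C>>C[Si](C)(C)C[c:1]1[n:9](C)[cH:7][n:6][n:3]1`? C1-N9 forms, and the drawing shows no bond that breaks. The drawn bond orders shift along the chain as well. C7-N9 drops to a single bond, N6-C7 rises to a double bond, and C1-N3, drawn triple on the left, is a ring bond on the right. The ring is made up of C1, N3, N6, C7 and N9. The product holds a five-membered ring. The trimethylsilylmethyl group stays on C1, and the methyl group stays on N9.

The step drawn here, read from left to right, is a ring closure of an N-imidoyl nitrile imine to a 4H-1,2,4-triazole.

What has to be known before anyone quotes a barrier for this closure? How high does the saddle point stand above the reactant? Which kind of energy is meant by that height? One saddle point carries several numbers, each of them correct.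

What follows is electronic energy at ωB97M-V/def2-TZVP on geometries from B3LYP-D3(BJ)/def2-SVP in the gas phase, with each barrier counted from the reactant at its lowest located minimum, wherever nothing else is named. On that footing, the ring closure has a barrier that comes to 6.8 kcal/mol above the reactant at its lowest located minimum, in electronic energy at ωB97M-V/def2-TZVP//B3LYP-D3(BJ)/def2-SVP in the gas phase.

What does this bare number leave out? Take the zero-point energy first. With it included, the step shows a barrier that comes to 6.0 kcal/mol above the reactant at its lowest located minimum, in electronic energy with zero-point energy at ωB97M-V/def2-TZVP//B3LYP-D3(BJ)/def2-SVP in the gas phase.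

The enthalpy of activation is the enthalpy difference between the saddle point and the reactant, with the zero-point and thermal energy of both counted in. What does that quantity come to for this closure? The calculation reports a barrier that comes to 5.7 kcal/mol above the reactant at its lowest located minimum, in enthalpy at ωB97M-V/def2-TZVP//B3LYP-D3(BJ)/def2-SVP in the gas phase.

Free energy is the next question. Treated harmonically, the step has a barrier that comes to 5.8 kcal/mol above the reactant at its lowest located minimum, in free energy (harmonic, 1 atm) at ωB97M-V/def2-TZVP//B3LYP-D3(BJ)/def2-SVP in the gas phase.

How much hangs on the low modes? Treated after Grimme, they leave the step with a barrier that comes to 6.0 kcal/mol above the reactant at its lowest located minimum, in free energy (low modes after Grimme, 1 atm) at ωB97M-V/def2-TZVP//B3LYP-D3(BJ)/def2-SVP in the gas phase.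

One choice remains, the standard state. How does the barrier read once that is changed? In the harmonic treatment, the closure comes out with a barrier that comes to 5.8 kcal/mol above the reactant at its lowest located minimum, in free energy (harmonic, 1 M) at ωB97M-V/def2-TZVP//B3LYP-D3(BJ)/def2-SVP in the gas phase. With the low modes after Grimme, the computed value is a barrier that comes to 6.0 kcal/mol above the reactant at its lowest located minimum, in free energy (low modes after Grimme, 1 M) at ωB97M-V/def2-TZVP//B3LYP-D3(BJ)/def2-SVP in the gas phase.

Where does the step lead, once the ring has closed? The path ends in a reaction energy that comes to -60.5 kcal/mol between the minima at the two ends of the path, in electronic energy at ωB97M-V/def2-TZVP//B3LYP-D3(BJ)/def2-SVP in the gas phase. It also carries a reaction energy that comes to -54.0 kcal/mol between the minima at the two ends of the path, in electronic energy at B3LYP-D3(BJ)/def2-SVP in the gas phase.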